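`FC(F)(F)/[CH:6]=[CH:4]/[CH:1]=[CH2:7].C/[CH:8]=[CH:5]/C=O`

The question is what exchanging the trifluoromethyl group on C6 of the diene for a methylthio group does to the barrier and the transition state of its cycloaddition with `C/C=C/C=O`.

The diene `FC(F)(F)/[CH:6]=[CH:4]/[CH:1]=[CH2:7]` carries the trifluoromethyl group on C6, and the diene `CS/[CH:6]=[CH:4]/[CH:1]=[CH2:7]` carries the methylthio group on that same carbon. At the other end of each diene stands the bare methylene carbon C7. The partner `C/[CH:8]=[CH:5]/C=O` has a methyl group on C8 and a formyl group on C5. For the trifluoromethyl member the reaction is drawn as `FC(F)(F)/[CH:6]=[CH:4]/[CH:1]=[CH2:7].C/[CH:8]=[CH:5]/C=O>>C[C@H:8]1[CH2:7][CH:1]=[CH:4][C@@H:6](C(F)(F)F)[C@@H:5]1C=O`. Two bonds form, C7-C8 and C6-C5, and they close a ring of six atoms. C1-C4 rises to a double bond. C7-C1, C4-C6 and C8-C5 each drop to a single bond. The one change stands on an atom that gains a bond, and that atom bonds to the carbon bearing the formyl group.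

From the structures, the forecaster reasoned that the formyl group would make the partner electron poor. It reasoned that a diene richer in electrons should then have a lower barrier. Sulfur on C6 was expected to give lone-pair density into the diene. A positive charge developing at C6 should also be stabilized by that sulfur. The trifluoromethyl group was expected to draw electron density away by induction, with no lone pair to offer. The forecaster concluded that the methylthio member would have the lower barrier, and it also guessed the size of the gap.

Unless something else is named, barriers are counted from the separated molecules and given in electronic energy, in the gas phase, at ωB97M-V/def2-TZVP//B3LYP-D3(BJ)/def2-SVP. Each member's transition state is the exo one; the endo paths are not compared here. On the ordering of the two members, the blind forecast that the methylthio member would have the lower barrier holds: the barrier in electronic energy above the separated molecules at ωB97M-V/def2-TZVP//B3LYP-D3(BJ)/def2-SVP in the gas phase for the trifluoromethyl member, 19.5 kcal/mol, is higher than that for the methylthio member, 17.2 kcal/mol. In the calculation, the barrier in electronic energy above the separated molecules at ωB97M-V/def2-TZVP//B3LYP-D3(BJ)/def2-SVP in the gas phase of the trifluoromethyl member lies 2.3 kcal/mol above that of the methylthio member. The blind forecast of 5.0 kcal/mol for the gap by which the methylthio member would lie below the other, both barriers taken in electronic energy above the separated molecules at ωB97M-V/def2-TZVP//B3LYP-D3(BJ)/def2-SVP in the gas phase, came out 2.7 kcal/mol too large. For comparison, the barrier in electronic energy above the separated molecules at B3LYP-D3(BJ)/def2-SVP in the gas phase for the trifluoromethyl member, 12.0 kcal/mol, is higher than that for the methylthio member, 9.1 kcal/mol.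

Now the transition states, taken bond by bond. By bond order is meant the Wiberg bond order in the IAO basis, by charge the IAO charge, at B3LYP-D3(BJ)/def2-SVP. The group stands on C6. The bond to ask about next is C6-C5, which joins C6 to the formyl-bearing carbon. C6-C5 at the transition state of the methylthio member, 2.72 Å, is longer than that bond at the transition state of the trifluoromethyl member, 2.45 Å. The other new bond joins the methylene end C7 to C8, the carbon bearing the methyl group. C7-C8 at the transition state of the methylthio member, 1.99 Å, is shorter than that bond at the transition state of the trifluoromethyl member, 2.07 Å.

Within each member, the two bonds can then be set against each other. At the transition state of the methylthio member, C7-C8 is further along than C6-C5. At the transition state of the trifluoromethyl member, C6-C5 is less advanced than C7-C8. The transition state is early in both members.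

Charge comes next, on the four carbons that form the new bonds. The charge on C6 at the transition state of the trifluoromethyl member, -0.18 e, is more positive than that at the transition state of the methylthio member, -0.22 e. The charge on C5 at the transition state of the trifluoromethyl member, -0.20 e, is more positive than that at the transition state of the methylthio member, -0.23 e. At the ends of C7-C8, the two members are about the same in the charge on C7 and the charge on C8, all at the transition state.

Where the step ends comes next. The reaction energy in electronic energy between the separate, relaxed molecules of the two sides at ωB97M-V/def2-TZVP//B3LYP-D3(BJ)/def2-SVP in the gas phase for the methylthio member, -40.0 kcal/mol, is higher than that for the trifluoromethyl member, -43.0 kcal/mol.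

Does the C6-C5 distance at the transition state go along with the barrier in this pair?

In this pair the lower barrier in electronic energy above the separated molecules at ωB97M-V/def2-TZVP//B3LYP-D3(BJ)/def2-SVP in the gas phase goes with the longer C6-C5 distance at the transition state.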